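The bonds at issue can be read from the reaction as drawn: `C1C=CC(=O)N(C1)C(/[CH:3]=[CH:7]/c1c(C)nc(/C=C/C(N2CCC=CC2=O)=O)c(C)n1)=O.[CH:4]1=[CH:2]C[CH:6]=[CH:8]1>>C(/c1c(nc([C@@H:7]2[C@@H:3](C(N3C(C=CCC3)=O)=O)[C@@H:6]3C[C@H:2]2[CH:4]=[CH:8]3)c(n1)C)C)=C\C(=O)N1C(C=CCC1)=O`. C7-C2 and C3-C6 form. C7-C3, C2-C4 and C8-C6 each drop to a single bond, and C4-C8 turns into a double bond. The reaction is a Diels-Alder reaction.

The substrate carries two alkene arms on its pyrazine ring, and the two ring carbons between them bear methyl groups. The arm with C7 and C3 reacts; the other arm appears unchanged in the product. C7 is bonded to the pyrazine ring. C3 is bonded to a carbonyl carbon, and that carbon is attached to the nitrogen of a six-membered ring, which holds a second carbonyl group and a carbon-carbon double bond of its own. The two ends of the reacting alkene therefore bear different groups. In the cyclopentadiene, C2 and C6 are the ends of the diene, and a methylene group joins them. In the product that methylene group forms a bridge between C2 and C6, with the remaining double bond between C4 and C8.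

Three questions are open. How far apart are the two pairs of carbons at the saddle point? Do the two new bonds show the same degree of bonding there? Which partner gives electrons? Both geometries and energies were obtained with OrbMol v2, a neural network potential. The potential stands in for ωB97M-V/def2-TZVPD. A small network taught on similar steps at the potential's target DFT level corrected geometries and energies alike.

In the optimised structure, C7-C2 in the transition structure, 2.11 Å, is shorter than C3-C6, 2.25 Å. For comparison, the computation yields C7-C2 of length 1.57 Å at the end of the path and C3-C6 at 1.57 Å at the path's product end. For what comes next, bond orders (Wiberg) and charges are from GFN2-xTB. The new bonds show a C7-C2 bond order of 0.37 at the saddle and a C3-C6 bond order of 0.29. The alkene of the substrate has a C7-C3 bond order of 1.40, and the ring of the cyclopentadiene has a C2-C4 bond order of 1.43, a C4-C8 bond order of 1.41 and a C8-C6 bond order of 1.46.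

On the electrons, the cyclopentadiene has given up electron density at the saddle point, and the substrate has taken up electron density at the transition state.

How large is the barrier, and where does the step finish? As to energies, barriers count from the separated molecules, as gas-phase electronic energy. This step has a barrier that comes to 13.4 kcal/mol. It finishes with a reaction energy of -23.7 kcal/mol, between the separated, relaxed molecules of the two sides. One initial conformer underlies the barrier. The carbonyl group on the alkene lies under the diene (endo), and the other approach is not told here.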